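`Cl[C:3]#[N+:7][N-:8]c1ccccc1.COC[C:2]#[CH:5]`

Two new bonds have to form in this reaction, C3-C2 and N8-C5, and the drawing marks no bond as breaking outright. The whole change, as drawn, is `Cl[C:3]#[N+:7][N-:8]c1ccccc1.COC[C:2]#[CH:5]>>COC[c:2]1[c:3](Cl)[n:7][n:8](-c2ccccc2)[cH:5]1`. As drawn, from left to right, this step is a 1,3-dipolar cycloaddition of a nitrile imine to an alkyne.

Read the left side atom by atom. In the chlorine compound, C3 carries the chlorine and a triple bond to N7. N7 has the formal plus charge and N8 the formal minus charge, and N8 also carries the phenyl ring. In the alkyne, C2 and C5 are the two ends of the triple bond: C2 carries the methoxymethyl chain, and C5 carries the hydrogen. On the right side, C2, C3, N7, N8 and C5 all stand in one ring, and C3-N7, N7-N8 and C2-C5 remain bonds inside it. The chlorine stays on C3, the phenyl ring on N8, the chain on C2 and the hydrogen on C5. So the carbon with the chlorine ends up bonded to the carbon with the chain, and the carbon with the hydrogen ends up bonded to the nitrogen with the phenyl ring.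

Anyone planning this reaction has three things to settle: where the transition state lies, how high the barrier is, and how much energy separates the two ends of the path. Unless the sentence names something else, read every energy as electronic energy at B3LYP-D3(BJ)/def2-SVP in the gas phase and every barrier as measured from the complex of the two partners. By bond order is meant the Wiberg bond order in the IAO basis.

Where does the transition state lie on the way from the two partners to the ring? The transition state lies at 21% of the stretch of the path in which the bonds change. And how far have the two forming bonds changed there? The two forming bonds have made 13% of their change in bond order at the transition state, on average: by that measure (under 40% early, over 60% late) it is early; where it lies on the way, in per cent of the stretch, is another measure. How high is the barrier to reach it? The calculation gives a barrier that comes to 6.4 kcal/mol above the complex of the two partners, in electronic energy at B3LYP-D3(BJ)/def2-SVP in the gas phase. Beside that stands a barrier that comes to 8.8 kcal/mol above the complex of the two partners, in electronic energy at ωB97M-V/def2-TZVP//B3LYP-D3(BJ)/def2-SVP in the gas phase.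

What do C3-C2 and N8-C5 look like around the middle of the stretch? 49% into the stretch of the path in which the bonds change, the electronic energy at B3LYP-D3(BJ)/def2-SVP in the gas phase stands at 4.9 kcal/mol below the complex of the two partners; C3-C2 is 1.96 Å long (bond order 0.62), N8-C5 is 2.17 Å long (0.49). And what of the same two bonds at the close of that stretch? 100% into that stretch the energy stands at -80.8 kcal/mol; C3-C2 is 1.46 Å long (bond order 1.21), N8-C5 is 1.43 Å long (1.17).

The path goes on beyond the point at 100% of that stretch: the energy there is still 28.1 kcal/mol above the minimum at the product end of the path. The path as computed carries a reaction energy of -108.9 kcal/mol between the minima at the two ends of the path, in electronic energy at B3LYP-D3(BJ)/def2-SVP in the gas phase.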